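The reaction to be read is `C/[CH:4]=[C:8](/C)[C:9](O)=[C:5](N)N>>C[CH:4]1[C:5](N)(N)[C:9](O)=[C:8]1C`. One sigma bond has to be made: C5-C4 forms, joining the two ends of the open carbon chain. No bond breaks outright. The three other changes are changes of order: C9-C5 drops to a single bond, C8-C4 drops to a single bond, and C9-C8 rises to a double bond. The starting molecule has two carbon-carbon double bonds linked through C9-C8, and the product has one double bond in a four-membered carbocycle. The substituents stay where they are: a methyl group on C4, a methyl group on C8, the hydroxyl group on C9 and both amino groups on C5. At the saddle point, C4, C5, C8 and C9 form a ring of four atoms.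

That saddle point and the minima on both sides were optimised at B3LYP-D3(BJ)/def2-SVP in gas phase. The levels B3LYP/def2-SVP and ωB97M-V/def2-TZVP enter as single points on those geometries. How high is the barrier to this closure, and how far does the number differ from level to level? Energies are given in electronic energy at B3LYP-D3(BJ)/def2-SVP in the gas phase, unless something else is named, and a barrier is counted from the minimum at the reactant end of the path. What does the dispersion term do to the barrier? At B3LYP-D3(BJ)/def2-SVP, in electronic energy, the D3(BJ) dispersion term moves the barrier, counted from the minimum at the reactant end of the path, by 0.3 kcal/mol, which counts as about the same. The next shift belongs to the remaining single-point level, which differs in basis set as well. Set against B3LYP-D3(BJ)/def2-SVP, ωB97M-V/def2-TZVP//B3LYP-D3(BJ)/def2-SVP raises the barrier, counted from the minimum at the reactant end of the path, by 1.9 kcal/mol, both in electronic energy in the gas phase. With both shifts stated, the barriers themselves come next, in the same sequence. On the geometries optimised at B3LYP-D3(BJ)/def2-SVP, the saddle point's and those of the minima on both sides, the barrier in electronic energy above the minimum at the reactant end of the path in the gas phase comes to 42.4 kcal/mol at B3LYP-D3(BJ)/def2-SVP, 42.7 kcal/mol at B3LYP/def2-SVP and 44.3 kcal/mol at ωB97M-V/def2-TZVP.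

What separates the open chain from the closed ring at the two ends of the path? The calculation arrives at a reaction energy of 12.9 kcal/mol in electronic energy between the minima at the two ends of the path at B3LYP-D3(BJ)/def2-SVP in the gas phase. Next comes a reaction energy of 12.4 kcal/mol in electronic energy between the minima at the two ends of the path at B3LYP/def2-SVP//B3LYP-D3(BJ)/def2-SVP in the gas phase. The remaining entry is a reaction energy of 8.1 kcal/mol in electronic energy between the minima at the two ends of the path at ωB97M-V/def2-TZVP//B3LYP-D3(BJ)/def2-SVP in the gas phase.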